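What sits on the reacting atoms can be read from the reaction as drawn: `C[N-:6][N+:2]#[C:1]C(F)(F)F.Fc1ccccc1C[C:5]#[CH:8]>>C[n:6]1[n:2][c:1](C(F)(F)F)[c:5](Cc2ccccc2F)[cH:8]1`.

As drawn, from left to right, this step is a 1,3-dipolar cycloaddition of a nitrile imine to an alkyne.

What does the nitrile imine carry? In `C[N-:6][N+:2]#[C:1]C(F)(F)F` the chain of reacting atoms runs N6, N2, C1. N6 bears a methyl group and the formal negative charge. N2 bears the formal positive charge and has no substituent of its own. C1 is joined to N2 by a triple bond and bears a trifluoromethyl group.

What does the alkyne carry? In `Fc1ccccc1C[C:5]#[CH:8]` a triple bond joins C5 and C8. C8 is the terminal carbon and bears a hydrogen. C5 bears a methylene group, and that methylene links it to a benzene ring with a fluorine on the adjacent ring carbon.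

Which bonds are new? Two bonds form: C1-C5 joins the carbon with the trifluoromethyl group to the carbon with the methylene group, and N6-C8 joins the methylated nitrogen to the terminal carbon. C1-N2 and C5-C8, each drawn triple in the reactants, are each drawn double in one valid ring form of the product.

What does the product contain? In `C[n:6]1[cH:8][c:5](Cc2ccccc2F)[c:1](C(F)(F)F)[n:2]1` a new five-membered ring contains N6, N2, C1, C5 and C8, and N6 and N2 carry no formal charge. C1 and C5 are now adjacent ring carbons, one bearing the trifluoromethyl group and the other the fluorobenzyl group, while C8 is the ring carbon bearing hydrogen.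

Barriers from the complex of the two partners, in electronic energy, in the gas phase, on geometries optimised at B3LYP-D3(BJ)/def2-SVP.

Between B3LYP/def2-SVP and B3LYP-D3(BJ)/def2-SVP this step's barrier moves by -0.5 kcal/mol: from 13.7 kcal/mol to 13.2 kcal/mol.

In its class 121 steps are computed alike, median move -1.9 kcal/mol; the middle eight tenths reach from -2.8 kcal/mol to 0.0 kcal/mol: this step lies inside that span.

For a next step computed alike, put the B3LYP-D3(BJ)/def2-SVP barrier at the B3LYP/def2-SVP barrier plus the class's median, allowance 1.9 kcal/mol: among the steps counted the allowance covered eight of ten or more.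

Left as it stands, this step's 13.7 kcal/mol at B3LYP/def2-SVP lies 0.5 kcal/mol from its barrier at B3LYP-D3(BJ)/def2-SVP; once the median is added the distance is 1.4 kcal/mol (the sum: 11.8 kcal/mol): within the allowance; for this one step adding the median widens the miss.

This step belongs to the 121 steps counted.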